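`O=[N+]([O-])/[CH:4]=[CH:5]/[CH:6]=[CH2:7].FC[CH:8]=[O:1]`

The bonds to be made are C4-C8 and C7-O1, in the reaction `O=[N+]([O-])/[CH:4]=[CH:5]/[CH:6]=[CH2:7].FC[CH:8]=[O:1]>>O=[N+]([O-])[C@H:4]1[CH:5]=[CH:6][CH2:7][O:1][C@H:8]1CF`. C8-O1 drops to a single bond. C4-C5 and C6-C7 each drop to a single bond, and C5-C6 rises to a double bond. The nitro group stands on C4 and the fluoromethyl group on C8, while O1 ends up joined to both C7 and C8. The product as drawn is a six-membered ring. As drawn, from left to right, this step is a hetero-Diels-Alder reaction of a diene with a heterodienophile.

At the saddle point the reacting atoms form a ring of six atoms, and the transition state is endo. That saddle point and the minima on both sides were optimised at B3LYP-D3(BJ)/def2-SVP. Every other level discussed here is a single point on those geometries. Two questions are open. How high is the barrier at each level? And how far does each value lie from the value at the geometry's own level?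

Unless something else is named, an energy here is an electronic energy at B3LYP-D3(BJ)/def2-SVP in the gas phase and a barrier is counted from the separated molecules. The starting value is a 16.3 kcal/mol barrier at B3LYP-D3(BJ)/def2-SVP in the gas phase, in electronic energy, above the separated molecules. Two single points keep the basis set of the optimisation and alter the method. The first of them yields a 24.8 kcal/mol barrier at B3LYP/def2-SVP//B3LYP-D3(BJ)/def2-SVP in the gas phase, in electronic energy, above the separated molecules. The second yields a 14.7 kcal/mol barrier at PBE0-D3(BJ)/def2-SVP//B3LYP-D3(BJ)/def2-SVP in the gas phase, in electronic energy, above the separated molecules. Two further single points keep the method of the optimisation and change the basis set. One of these yields a 16.6 kcal/mol barrier at B3LYP-D3(BJ)/6-31G(d)//B3LYP-D3(BJ)/def2-SVP in the gas phase, in electronic energy, above the separated molecules. The other yields a 22.1 kcal/mol barrier at B3LYP-D3(BJ)/def2-TZVP//B3LYP-D3(BJ)/def2-SVP in the gas phase, in electronic energy, above the separated molecules.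

Now the reaction energies, taken in the same order. For the whole step, the optimisation level yields a -26.9 kcal/mol reaction energy at B3LYP-D3(BJ)/def2-SVP in the gas phase, in electronic energy, between the separate, relaxed molecules of the two sides. The two single points with the basis set of the optimisation yield a -19.6 kcal/mol reaction energy at B3LYP/def2-SVP//B3LYP-D3(BJ)/def2-SVP in the gas phase, in electronic energy, between the separate, relaxed molecules of the two sides and a -35.2 kcal/mol reaction energy at PBE0-D3(BJ)/def2-SVP//B3LYP-D3(BJ)/def2-SVP in the gas phase, in electronic energy, between the separate, relaxed molecules of the two sides. The two with another basis set yield a -25.6 kcal/mol reaction energy at B3LYP-D3(BJ)/6-31G(d)//B3LYP-D3(BJ)/def2-SVP in the gas phase, in electronic energy, between the separate, relaxed molecules of the two sides and a -18.9 kcal/mol reaction energy at B3LYP-D3(BJ)/def2-TZVP//B3LYP-D3(BJ)/def2-SVP in the gas phase, in electronic energy, between the separate, relaxed molecules of the two sides.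

What remains is the second question, the distance of each barrier from the starting value, and the order of levels stays as it was. With B3LYP-D3(BJ)/def2-SVP as the reference, B3LYP/def2-SVP//B3LYP-D3(BJ)/def2-SVP gives a barrier, counted from the separated molecules, that is 8.5 kcal/mol higher, in electronic energy in the gas phase. The other method on the same basis set comes next. With B3LYP-D3(BJ)/def2-SVP as the reference, PBE0-D3(BJ)/def2-SVP//B3LYP-D3(BJ)/def2-SVP gives a barrier, counted from the separated molecules, that is 1.6 kcal/mol lower, in electronic energy in the gas phase. Then come the two single points with another basis set. With B3LYP-D3(BJ)/def2-SVP as the reference, B3LYP-D3(BJ)/6-31G(d)//B3LYP-D3(BJ)/def2-SVP moves the barrier, counted from the separated molecules, by no more than 0.3 kcal/mol, in electronic energy in the gas phase: the two values count as about the same. The last comparison for this saddle point concerns the remaining basis set. With B3LYP-D3(BJ)/def2-SVP as the reference, B3LYP-D3(BJ)/def2-TZVP//B3LYP-D3(BJ)/def2-SVP gives a barrier, counted from the separated molecules, that is 5.8 kcal/mol higher, in electronic energy in the gas phase. Outside that comparison, ωB97M-V/def2-TZVP, which benchmarks usually find more accurate, gives this step a barrier of 23.0 kcal/mol and a reaction energy of -27.8 kcal/mol on the same geometries.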